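`Cl[C:8]#[N+:1][O-:3].CC(=O)C1=CC(=O)[CH:6]=[CH:4]C1=O`

The forecaster thought at once of a dipole adding across a ring double bond. The drawn structures allow that reading. One molecule is a short chain of three reacting atoms, O3, N1 and C8, with a chlorine on C8. The other is a six-membered ring with two ring carbonyl groups, an acetyl group on one of its double bonds, and the plain double bond C6-C4 on the opposite side. In the names used from here on, partner A is `[O-:3][N+:1]#[C:8]Cl`, which bears N1, O3 and C8, and partner B is `CC(=O)C1=CC(=O)[CH:6]=[CH:4]C1=O`, which bears C4 and C6. The product is `CC(=O)C1=CC(=O)[C@H:6]2[C:8](Cl)=[N:1][O:3][C@H:4]2C1=O`. To get there, C8-C6 forms and O3-C4 forms, so a new five-membered ring is fused onto the six-membered one.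

The forecaster reasoned that C4 and C6 each stand next to a carbonyl group, and it reasoned that both carbons should therefore take up electrons readily from the occupied orbital of the dipole. Additions of this kind were thought to be easy, and the forecaster judged that so willing a ring would bring the barrier toward the bottom of its customary range.

For the geometry, the forecaster argued that the carbon end of the dipole is the larger and softer one, so that the carbon-carbon contact should be the tighter of the two at the saddle point. The oxygen-carbon contact was expected to stay more open. The chlorine should not change this greatly, in the forecaster's view, since it thought the two ring carbons electronically alike.

Finally, the forecaster reasoned that two new single bonds should release a good deal of energy. It inferred that the saddle point would come early, with both new bonds still stretched.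

Now to the calculation, geometry first. At the saddle point the reacting atoms form a ring of five atoms, and the path runs in one stage. The optimised structure has a C8-C6 distance of 2.23 Å at the transition state, against a C8-C6 distance of 1.52 Å at the product end of the path. On this carbon-carbon contact, the blind forecast of 2.15 Å for C8-C6 at the transition state came out 0.08 Å too short, which counts as a hit. The other closing contact shows an O3-C4 distance of 2.35 Å, and the finished ring has an O3-C4 distance of 1.46 Å at the product end of the path. The blind forecast of 2.35 Å for O3-C4 at the transition state came out exactly right, which counts as a hit.

The next question is how high the climb is. A word on conventions is needed here: unless something else is named, an energy here is an electronic energy at ωB97M-V/def2-TZVP on geometries from B3LYP-D3(BJ)/def2-SVP in the gas phase, and a barrier is counted from the complex of the two partners. One way to take the climb apart is to ask what it costs to bend each molecule into its saddle-point shape and what the two then get back from each other. In that bookkeeping, the 13.6 kcal/mol of electronic energy to distort partner A, the 3.6 kcal/mol of electronic energy to distort partner B and the electronic interaction energy of -16.8 kcal/mol between them add up to the barrier of 0.4 kcal/mol in electronic energy above the separated molecules at B3LYP-D3(BJ)/def2-SVP in the gas phase. Between the two costs, the electronic distortion energy of partner B at B3LYP-D3(BJ)/def2-SVP in the gas phase, 3.6 kcal/mol, is smaller than that of partner A, 13.6 kcal/mol. The orbitals say which direction of electron flow is open, because the gap from the HOMO of partner A to the LUMO of partner B at B3LYP-D3(BJ)/def2-SVP, 3.1 eV, is smaller than the gap from the HOMO of partner B to the LUMO of partner A at B3LYP-D3(BJ)/def2-SVP, 7.0 eV. Counted from the complex, the approach of the two molecules meets a barrier in electronic energy above the complex of the two partners at ωB97M-V/def2-TZVP//B3LYP-D3(BJ)/def2-SVP in the gas phase that comes to 12.5 kcal/mol. As to that height, the blind forecast of 13.0 kcal/mol for the barrier in electronic energy above the complex of the two partners at ωB97M-V/def2-TZVP//B3LYP-D3(BJ)/def2-SVP in the gas phase came out 0.5 kcal/mol too high, which counts as a hit. Beyond the saddle point the ring closure ends with a reaction energy of -44.1 kcal/mol in electronic energy between the minima at the two ends of the path at ωB97M-V/def2-TZVP//B3LYP-D3(BJ)/def2-SVP in the gas phase.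

What remains is where along the way the saddle point lies. For this a measure of bonding is needed: by bond order is meant the Wiberg bond order in the IAO basis, by charge the IAO charge, at B3LYP-D3(BJ)/def2-SVP. The two new contacts carry a C8-C6 bond order of 0.26 at the transition state and an O3-C4 bond order of 0.20. The old multiple bonds are still there in good part, with a C8-N1 bond order of 2.05 and a C6-C4 bond order of 1.56. Set against the whole change from reactants to product, the two forming bonds have made 24% of their change in bond order on average. The two closures are gauged jointly by a synchronicity of 0.88 at the transition state. Regarding the place of the saddle point on the path, the blind forecast that the transition state would be early holds: the transition state is early.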